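Start with what the forecaster could see, and what it could not. It had the structures, the bonds that change, the level, the medium and the question. It had no number from the calculation, so you should follow it with the same limits in mind. This is the step as it was drawn: `C[N:7]=[N+:3]=[N-:1].Fc1cccc([C:4]#[CH:6])c1>>C[n:7]1[n:3][n:1][c:4](-c2cccc(F)c2)[cH:6]1`.

As drawn, from left to right, this step is a 1,3-dipolar cycloaddition of an azide to an alkyne.

Partner A is `C[N:7]=[N+:3]=[N-:1]`, which bears N1, N3 and N7, and partner B is `[CH:6]#[C:4]c1cccc(F)c1`, which bears C4 and C6.

What can you read off the drawing? N7 carries the methyl group, N3 stands in the middle of the azide chain, and N1 sits at its free end. C6 is the terminal alkyne carbon with its hydrogen, and C4 carries the aromatic ring, whose fluorine stands meta to the alkyne. Which bonds must form? N7-C6 forms and N1-C4 forms, so the five atoms N7, N3, N1, C4 and C6 close into a ring. In the product, the aryl group on C4 stands next to N1, and the methyl group on N7 stands next to the hydrogen on C6.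

So how did the forecaster reason from there? It reasoned that the larger orbital coefficients lay on C6 and on N1. It thought that this path would leave those two coefficients unpaired. The forecaster concluded that this regiochemistry should carry a somewhat raised barrier. It expected the aryl group near N1 to push the barrier further up, toward the upper end of its range for such additions.

And the geometry? The forecaster expected the bond to the bare terminal carbon to be the shorter of the two at the transition state. It thought that the methyl group on N7 would help that bond along. It judged that both distances would still be long. The forecaster expected an early transition state for so strongly exothermic a cycloaddition.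

Now turn to the calculation, and begin with the shape of the path. The path runs in one stage.

How high is the climb? The level is ωB97X-D/def2-TZVP//B3LYP-D3(BJ)/def2-SVP in the gas phase, the energies are given in enthalpy and a barrier is counted from the separated molecules, unless something else is named. A first figure from the calculation is a barrier of 14.8 kcal/mol at B3LYP-D3(BJ)/def2-SVP in the gas phase, in electronic energy, above the separated molecules. The barrier to keep in mind is a barrier of 22.8 kcal/mol at ωB97X-D/def2-TZVP//B3LYP-D3(BJ)/def2-SVP in the gas phase, in enthalpy, above the separated molecules. The blind forecast of 27.0 kcal/mol for the barrier in enthalpy above the separated molecules at ωB97X-D/def2-TZVP//B3LYP-D3(BJ)/def2-SVP in the gas phase turned out 4.2 kcal/mol too high.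

What does the whole step release? Next comes a reaction energy of -71.5 kcal/mol at ωB97X-D/def2-TZVP//B3LYP-D3(BJ)/def2-SVP in the gas phase, in enthalpy, between the separate, relaxed molecules of the two sides.

What do the two partners pay to reach the saddle point? The electronic distortion energy of partner B at B3LYP-D3(BJ)/def2-SVP in the gas phase, 9.1 kcal/mol, is smaller than that of partner A, 17.1 kcal/mol. Against this cost stands an electronic interaction energy of -11.3 kcal/mol between the two distorted partners at the transition state at B3LYP-D3(BJ)/def2-SVP in the gas phase.

And what about the frontier orbitals of the separate partners? The gap from the HOMO of partner A to the LUMO of partner B at B3LYP-D3(BJ)/def2-SVP, 5.7 eV, is smaller than the gap from the HOMO of partner B to the LUMO of partner A at B3LYP-D3(BJ)/def2-SVP, 6.0 eV.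

Now look at the atoms themselves at the transition state. Take the bond to the terminal carbon. The optimised structure has an N7-C6 distance of 2.13 Å at the transition state. The forecast of 2.15 Å for N7-C6 turned out 0.02 Å too long, which counts as a hit.

Then take the bond to the carbon that carries the ring. Here the optimised structure has an N1-C4 distance of 2.28 Å. The forecast of 2.30 Å for N1-C4 turned out 0.02 Å too long, which counts as a hit.

Where do these two distances end up? The new bonds in the ring come to an N7-C6 distance of 1.36 Å at the product end of the path and an N1-C4 distance of 1.37 Å.

How far have the bonds come at the saddle point? For this question you need one more definition: bond orders are Wiberg bond orders in the IAO basis, at B3LYP-D3(BJ)/def2-SVP. The two new bonds carry an N7-C6 bond order of 0.30 at the transition state and an N1-C4 bond order of 0.26. The bonds of the old frameworks stand at an N7-N3 bond order of 1.46, an N3-N1 bond order of 2.15 and a C6-C4 bond order of 2.50.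

Put each new bond on its own scale. N7-C6 has covered 23% of the way to its product bond order, and N1-C4 has covered 20% of the way to its product bond order. N7-C6 and N1-C4 are about equally far along at the transition state. On average the two forming bonds stand at 21% of their change in bond order at the transition state. The blind forecast that the transition state would be early holds: the transition state is early.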